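Which groups sit on or next to the reacting atoms? The reaction as drawn is `C[C:7]#[N+:9][O-:1].COC(=O)[C:5]#[C:8]C(F)(F)F>>COC(=O)[c:5]1[o:1][n:9][c:7](C)[c:8]1C(F)(F)F`. As drawn, from left to right, this step is a 1,3-dipolar cycloaddition of a nitrile oxide to an alkyne.

What does the first molecule carry at its reacting atoms? In `C[C:7]#[N+:9][O-:1]` three atoms form a chain: C7, N9, O1. C7 bears a methyl group and is joined to N9 by a triple bond. N9 holds a formal positive charge. O1, at the other end of the chain, holds a formal negative charge and is bonded to N9 alone.

What does the second molecule carry? In `COC(=O)[C:5]#[C:8]C(F)(F)F` the triple bond lies between C5 and C8. C5 bears the methyl ester group, attached through its carbonyl carbon, and C8 bears the trifluoromethyl group. Each alkyne carbon thus carries one substituent, and the two substituents differ.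

Which new bonds join the two molecules? Two bonds form. C7-C8 links the methyl-bearing carbon to the carbon with the trifluoromethyl group, and O1-C5 links the oxygen to the carbon with the ester group.

What becomes of the bonds already present? C7-N9 drops to a double bond, and C8-C5 drops to a double bond as well. N9-O1 is drawn as a single bond on both sides of the arrow.

What is new in the product? `COC(=O)[c:5]1[o:1][n:9][c:7](C)[c:8]1C(F)(F)F` holds a ring of five atoms, closed by the two new bonds, with O1 and N9 as neighbours and both formal charges gone. The ester group stands on C5, the methyl group on C7, and the trifluoromethyl group on C8, between them.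

On geometries from B3LYP-D3(BJ)/def2-SVP throughout: electronic energies in the gas phase, with barriers from the separated molecules. 11.4 kcal/mol at M06-2X/def2-TZVP, 8.7 kcal/mol at ωB97M-V/def2-TZVP: this step's barrier moves by -2.7 kcal/mol between the two. Of its class 111 steps are computed alike: for them that move has a median of -2.9 kcal/mol, and eight of ten lie between -3.8 kcal/mol and -1.5 kcal/mol: this step lies inside that span. A next step of this class computed alike: its barrier at M06-2X/def2-TZVP plus the class's median, give or take 1.4 kcal/mol, is what to expect at ωB97M-V/def2-TZVP: it held in eight of ten or more of these steps. This step's own sum, 8.5 kcal/mol, misses its barrier at ωB97M-V/def2-TZVP by 0.2 kcal/mol: within the allowance; with nothing added the two barriers lie 2.7 kcal/mol apart; this step is one of the 111 steps counted.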